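`C/[N+:3]([CH2-:7])=[CH:9]/C.C/[CH:6]=[CH:4]/CC#N`

Two bonds have to be made, C9-C4 and C7-C6. None of the drawn bonds breaks outright: C9-N3 drops to a single bond and C4-C6 drops to a single bond. The whole step as drawn: `C/[N+:3]([CH2-:7])=[CH:9]/C.C/[CH:6]=[CH:4]/CC#N>>C[N:3]1[CH2:7][C@H:6](C)[C@@H:4](CC#N)[C@@H:9]1C`.

In `C/[N+:3]([CH2-:7])=[CH:9]/C`, N3 is drawn with a plus and carries a methyl group, C7 is a methylene end drawn with a minus, and C9 carries a hydrogen and a methyl group. N3 stands in the middle of the three atoms C7, N3 and C9. In `C/[CH:6]=[CH:4]/CC#N`, C6 carries a methyl group, and C4 carries a methylene that ends in the cyano group. As drawn, from left to right, this step is a 1,3-dipolar cycloaddition of an azomethine ylide to an alkene.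

Keep the labels straight: C9-C4 forms between the methyl-bearing end of the three-atom unit and the carbon with the cyano-ended side chain, and C7-C6 forms between the methylene end and the methyl-bearing alkene carbon. The five atoms C7, N3, C9, C4 and C6 then close the ring of `C[N:3]1[CH2:7][C@H:6](C)[C@@H:4](CC#N)[C@@H:9]1C`, with N3 keeping its methyl group, and this product is drawn with stereocentres at C6, C4 and C9. The transition state for this step is exo, with methyl as the reference group, and the reacting atoms form a ring of five atoms there.

Conventions for these notes: the level is B3LYP-D3(BJ)/def2-SVP in the gas phase, the energies are given in electronic energy and a barrier is counted from the complex of the two partners, unless something else is named. The bond orders are of Wiberg's kind, in the IAO basis.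

Follow the path by the two pairs C9, C4 and C7, C6. 26% into the stretch of the path in which the bonds change, the electronic energy at B3LYP-D3(BJ)/def2-SVP in the gas phase stands at 4.4 kcal/mol above the complex of the two partners; C9-C4 is 2.60 Å long (bond order 0.17), C7-C6 is 2.56 Å long (0.19).

Where does the transition state lie? The transition state lies at 36% of the stretch of the path in which the bonds change.

How high is it? The climb comes out as a 5.0 kcal/mol barrier in electronic energy above the complex of the two partners at B3LYP-D3(BJ)/def2-SVP in the gas phase. Right beside it stands a 6.8 kcal/mol barrier in electronic energy above the complex of the two partners at ωB97M-V/def2-TZVP//B3LYP-D3(BJ)/def2-SVP in the gas phase.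

How far have the bond changes come at that point? Judged by how far the bond changes have come at the transition state, 26% on average (under 40% early, over 60% late), the transition state is early; the per cent of the stretch says where it lies on the way, which is another measure. Along the path the bonds change in one stage.

Then the same two bonds, C9-C4 and C7-C6, beyond the transition state. 51% into the stretch of the path in which the bonds change, the electronic energy at B3LYP-D3(BJ)/def2-SVP in the gas phase stands at 2.3 kcal/mol above the complex of the two partners; C9-C4 is 2.30 Å long (bond order 0.44), C7-C6 is 2.23 Å long (0.49).

At 51% of that stretch the path is not yet at its end: the energy there lies 61.8 kcal/mol above the minimum at the product end of the path. The calculation gives a reaction energy of -59.5 kcal/mol in electronic energy between the minima at the two ends of the path at B3LYP-D3(BJ)/def2-SVP in the gas phase.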